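Look at the board with me, and keep your eye on the labels: `C(C(N1[C@@H]([C:1]#[CH:2])CC[C@H]1C#N)=O)NC1(CCN(CC1)c1ncc(cc1)C(O)=O)C.c1c(ccc(c1)F)C[N:6]=[N+:3]=[N-:7]>>C(C(N1[C@H](CC[C@H]1C#N)[c:1]1[cH:2][n:7][n:3][n:6]1Cc1ccc(cc1)F)=O)NC1(CCN(c2ccc(cn2)C(O)=O)CC1)C`.

What does the forecaster think at first sight? The forecaster pictured both new bonds forming in one step. You can read those bonds off the drawing: C2-N7 forms, C1-N6 forms, and in the product C1 is bonded to a ring carbon while N6 is bonded to the benzyl carbon.

How high should the climb be? The forecaster reasoned that the alkyne was unactivated. It reasoned that the amide nitrogen and the cyano group would polarise it only weakly. The forecaster judged that neither partner had a strong donor or acceptor to lower the barrier. The forecaster expected the cost to lie mainly in bending the azide and the alkyne. Early orbital interaction should pay back part of that cost. The benzyl group facing the ring at C1 should add a little on top.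

And what about the geometry? The forecaster reasoned that the bond to N6 should be the shorter one, because that nitrogen would carry the larger share of the reacting orbital. It reasoned that repulsion between the benzyl group and the ring at C1 should stretch that bond somewhat. The forecaster expected C1-N6 to stay the shorter of the two at the saddle point, with C2-N7 slightly longer despite the easy approach at the terminal carbon.

Now you can turn to the calculation.

The reaction is a cycloaddition of an azide to a terminal alkyne that gives the 1,5-triazole.

Both geometries and energies were computed with OrbMol v2, which is a neural network potential. The potential was built to copy ωB97M-V with def2-TZVPD. A small network taught on like steps at the potential's target DFT level corrected geometries and energies alike.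

Values are gas-phase electronic energy, measured from the complex of the two partners.

So how high is the climb? The computation finds a barrier of 23.8 kcal/mol. The blind forecast of 24.0 kcal/mol for the barrier ended up 0.2 kcal/mol too high. For the step as a whole, you have a reaction energy that comes to -69.1 kcal/mol between the minima at either end. The barrier starts from a single conformer and arrangement of the partners, and a lower one is not ruled out.

What do the bonds look like at the saddle point? Charges and Wiberg bond orders come from GFN2-xTB. The two forming bonds show a bond order of 0.33 for C2-N7 in the transition state and a bond order of 0.24 for C1-N6. Inside the partners, the alkyne bond and the two azide bonds come out at a bond order of 2.55 for C2-C1, a bond order of 1.47 for N6-N3 and a bond order of 2.03 for N3-N7.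

Where does the charge go? The substrate has given up electron density at the saddle point, and the fluorobenzyl azide has taken up electron density at the transition state.

How long are the two contacts? Look at the product, which has C2-N7 measuring 1.36 Å at the path's product end and C1-N6 at 1.35 Å at the path's product end. Turn to the saddle point and you find C2-N7 at 2.04 Å in the transition structure. The guess of 2.20 Å for C2-N7 was 0.16 Å too long. The other forming bond stands at C1-N6 at 2.21 Å at the saddle point. The guess of 2.14 Å for C1-N6 proved 0.07 Å too short.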